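The phenoxy member: `O=[S@:6]1[CH2:3][C:7](Oc2ccccc2)=[CH:2][CH2:8][O:5]1>>O=[S:6]=[O:5].c1ccc(O[C:7](=[CH2:3])[CH:2]=[CH2:8])cc1`. The hydrogen member: `O=[S@@:6]1[CH2:3][CH:7]=[CH:2][CH2:8][O:5]1>>O=[S:6]=[O:5].[CH2:3]=[CH:7][CH:2]=[CH2:8]`. Each of the two reactions drawn here, read from left to right, is a retro-hetero-Diels-Alder loss of sulfur dioxide from a sultine to a diene.

Common to the phenoxy member and the hydrogen member is a six-membered ring of S6, C3, C7, C2, C8 and O5. S6 carries a doubly bonded oxygen outside the ring and is bonded to C3 and to the ring oxygen O5; C3 and C8 are methylene carbons, and C7 and C2 are joined by the ring's double bond. In each member two bonds break, C3-S6 and C8-O5, and these are the two links between the carbon chain and the sulfur-oxygen unit. No bond forms between atoms that were unbonded. O5-S6 rises to a double bond, and S6 leaves with its two oxygens as sulfur dioxide. C3-C7 and C2-C8 each rise to a double bond, and C7-C2 drops to a single bond. The one group that differs stands on C7: a phenoxy group, bonded through its oxygen, in the phenoxy member and a hydrogen in the hydrogen member. C7 is a ring carbon with neither of the breaking bonds on it; it stands next to C3, whose bond to S6 breaks, and two bonds from C8. Besides sulfur dioxide, the phenoxy member gives a diene with the phenoxy group on C7, and the hydrogen member gives butadiene.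

The numbers compared are electronic energies at B3LYP-D3(BJ)/def2-SVP; no lower barrier is named where the two lie within 1.0 kcal/mol; either member's barrier starts from the reactant at its lowest located minimum; no structure is optimised anew in the solvent model: the geometries are the gas-phase ones. The phenoxy member's barrier stands at 17.7 kcal/mol and the hydrogen member's at 21.5 kcal/mol in the gas phase: the phenoxy member has the lower barrier, by 3.8 kcal/mol. The barriers in a conductor-like polarizable continuum model of acetonitrile are 16.6 kcal/mol for the phenoxy member and 21.3 kcal/mol for the hydrogen member; the phenoxy member's is the lower by 4.7 kcal/mol. Set against the gas phase, the conductor-like model of acetonitrile moves the phenoxy member's barrier by -1.1 kcal/mol and the hydrogen member's by -0.2 kcal/mol; the gap between the two, counted as the hydrogen member's barrier less the phenoxy member's, changes from +3.8 kcal/mol to +4.7 kcal/mol, by 0.9 kcal/mol. Taking the counted pairs of the class together, 240 pairs of 221 reactions, barriers move by 0.5 kcal/mol in the median, gaps by 0.3 kcal/mol, each taken without its sign; in eight of ten pairs the gap moves by 0.7 kcal/mol at most; where the gap is called in the gas phase, in 117 pairs, the order holds in the conductor-like model of acetonitrile in 109, turns in none and is too close to call in 8; this pair is among those counted. With a further pair of the class in view, carry the gap over from the gas phase to the conductor-like model of acetonitrile unchanged and allow 0.7 kcal/mol, which covers eight cases of ten; a barrier by itself moves by 0.5 kcal/mol in the median, more than a gap (0.3 kcal/mol) but less than twice as far; how true the continuum model is lies outside these numbers. For this pair the gap's move is 0.9 kcal/mol: beyond the 0.7 kcal/mol that covers eight cases of ten; the pair's order holds: the phenoxy member has the lower barrier in the gas phase and in the conductor-like model of acetonitrile.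

How often such an estimate holds was counted on some computed cases of the class; for further cases it may hold less often.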